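Start with the only thing nobody can dispute, the drawing: `COC(OC)[C:7]#[N+:9][C-:2](C)[C:3](C)=[O:8]>>COC(OC)[c:7]1[n:9][c:2](C)[c:3](C)[o:8]1`. On the left, C7 carries a carbon with two methoxy groups and is triply bonded to N9, which bears a formal plus charge. N9 is joined to C2, which carries a methyl group and the formal minus charge. Next to C2 stands C3, with a methyl group of its own and a double bond to O8.

The step drawn here, read from left to right, is a ring closure of a C-acyl nitrile ylide to an oxazole.

What does the drawing demand? One bond forms, C7-O8, and none breaks. The product holds a five-membered ring. With the ring written in alternating single and double bonds, C3-O8 drops to a single bond and C2-C3 rises to a double bond. The triple bond between C7 and N9 gives way to a ring bond.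

None of this tells us what a sceptic needs to know. How close have C7 and O8 come when the top of the path is reached? The calculation places the two atoms at a C7-O8 distance of 2.39 Å at the transition state, and the path ends with a C7-O8 distance of 1.36 Å at the product end of the path.

A distance alone leaves open how much bonding exists there, so what do the bond orders say? The charges are IAO charges and the bond orders are of Wiberg's kind, in the IAO basis, at B3LYP-D3(BJ)/def2-SVP. C7-O8 stands at 13% of its change in bond order at the transition state, with C7-O8 with a bond order of 0.20. For the other three bonds in question, the same structure has C2-C3 with a bond order of 1.14, C7-N9 with a bond order of 2.06 and C3-O8 with a bond order of 1.66. The transition state is early.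

Does charge shift on the two atoms being joined? For the oxygen, the calculation sets -0.44 e on O8 at the reactant end of the path beside -0.44 e on O8 at the transition state. For the carbon, the pair is 0.01 e on C7 at the reactant end of the path and 0.09 e on C7 at the transition state.

Only now comes the question of height, and it needs a convention: energies are given in electronic energy with zero-point energy at ωB97M-V/def2-TZVP//B3LYP-D3(BJ)/def2-SVP in the gas phase and a barrier is counted from the minimum at the reactant end of the path, unless something else is named. How much does it cost to reach this structure? The calculation finds a barrier that comes to 2.1 kcal/mol in electronic energy with zero-point energy above the minimum at the reactant end of the path at ωB97M-V/def2-TZVP//B3LYP-D3(BJ)/def2-SVP in the gas phase.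

And where does the step end? The ring lies at a reaction energy that comes to -48.2 kcal/mol in electronic energy with zero-point energy between the minima at the two ends of the path at ωB97M-V/def2-TZVP//B3LYP-D3(BJ)/def2-SVP in the gas phase.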